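`C/[N:6]=[N+:5](\C)[N-:4]c1c(F)c(F)c(F)c(F)c1F.C[C:2]#[CH:8]`

Both reactions start from the same molecule, `C/[N:6]=[N+:5](\C)[N-:4]c1c(F)c(F)c(F)c(F)c1F`. Its three nitrogens stand in a chain: N4 carries the ring with five fluorines and a formal minus charge, N5 carries a methyl group and a formal plus charge, and N6 carries a methyl group. Both partners bring a triple bond between C2 and C8, with a hydrogen on C8. In both reactions N6-C8 and N4-C2 form, C8-C2 ends as a double bond and N6-N5 drops to a single bond: `C/[N:6]=[N+:5](\C)[N-:4]c1c(F)c(F)c(F)c(F)c1F.C[C:2]#[CH:8]>>C[N:6]1[N:5](C)[N:4](c2c(F)c(F)c(F)c(F)c2F)[C:2](C)=[CH:8]1`.

One thing differs, the group on C2. The methyl member brings `[CH:8]#[C:2]C` and the trifluoromethyl member brings `[CH:8]#[C:2]C(F)(F)F`. C2 gains a bond in the reaction, and the change therefore sits directly on a reacting atom. What does a change at that atom do to the barrier? And does it touch the two new bonds alike?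

The barrier comes first. Here barriers are counted from the separated molecules; unless something else is named they are given in electronic energy, in the gas phase, at ωB97M-V/def2-TZVP//B3LYP-D3(BJ)/def2-SVP. Between the two reactions, from the trifluoromethyl member to the methyl member the barrier in electronic energy above the separated molecules at ωB97M-V/def2-TZVP//B3LYP-D3(BJ)/def2-SVP in the gas phase goes up by 4.5 kcal/mol, from 15.3 kcal/mol to 19.8 kcal/mol.

How far does this comparison hang on the method? With the method used for the geometries, the barrier in electronic energy above the separated molecules at B3LYP-D3(BJ)/def2-SVP in the gas phase for the trifluoromethyl member, 8.4 kcal/mol, is lower than that for the methyl member, 12.4 kcal/mol.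

Where does each reaction end? Both end in a ring of five atoms, with the three nitrogens in a row. The reaction energy in electronic energy between the separate, relaxed molecules of the two sides at ωB97M-V/def2-TZVP//B3LYP-D3(BJ)/def2-SVP in the gas phase for the trifluoromethyl member, -58.8 kcal/mol, is lower than that for the methyl member, -52.9 kcal/mol.

Now the transition states. For what comes next, the bond orders are of Wiberg's kind, in the IAO basis and the charges are IAO charges, at B3LYP-D3(BJ)/def2-SVP. Where do they lie on the path? The transition state is early in both members.

How far has N4-C2, the new bond at the atom with the group, come? N4-C2 has covered 19% of the way to its product bond order at the transition state of the trifluoromethyl member, and N4-C2 has covered 24% of the way to its product bond order at the transition state of the methyl member.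

What of N6-C8, the new bond at the end of the triple bond that carries the hydrogen? The two members are about the same in the share of its change in bond order that N6-C8 has made and the charge on N6, all at the transition state. Which of the two new bonds has come further in the trifluoromethyl member? At the transition state of the trifluoromethyl member, N6-C8 is further along than N4-C2.

What charge sits on C2, the atom that carries the group? The charge on C2 at the transition state of the trifluoromethyl member, -0.17 e, is more negative than that at the transition state of the methyl member, -0.03 e. And on C8, at the other end of the triple bond? The charge on C8 at the transition state of the methyl member, -0.20 e, is more negative than that at the transition state of the trifluoromethyl member, -0.13 e. And on N4, the nitrogen that is bonding to C2? The charge on N4 at the transition state of the methyl member, -0.26 e, is more negative than that at the transition state of the trifluoromethyl member, -0.21 e.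

Does the charge on N4 at the transition state go along with the barrier in this pair?

In this pair the lower barrier in electronic energy above the separated molecules at ωB97M-V/def2-TZVP//B3LYP-D3(BJ)/def2-SVP in the gas phase goes with the less negative charge on N4 at the transition state.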